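`c1csc([C:6]#[N+:7][O-:5])c1.C[C:3]#[C:9]c1ccco1`

The ring to watch has five atoms, O5, N7, C6, C3 and C9, and the scheme draws it closed on the right: `c1csc([C:6]#[N+:7][O-:5])c1.C[C:3]#[C:9]c1ccco1>>C[c:3]1[c:6](-c2cccs2)[n:7][o:5][c:9]1-c1ccco1`. The step drawn here, read from left to right, is a 1,3-dipolar cycloaddition of a nitrile oxide to an alkyne. Partner A is `[O-:5][N+:7]#[C:6]c1cccs1`, which bears O5, C6 and N7, and partner B is `C[C:3]#[C:9]c1ccco1`, which bears C3 and C9. In partner A, O5 sits on N7, and N7 is triple-bonded to C6, which carries the thiophene ring. In partner B, C3 is triple-bonded to C9; C3 carries a methyl group and C9 carries the furan ring. Two bonds have to form, C6-C3 and O5-C9. That joins the carbon bearing the thiophene ring to the carbon bearing the methyl group, and the oxygen to the carbon bearing the furan ring. Anyone planning this coupling has three questions. Which partner's filled orbital lies closest to the other's empty one? How do the two new bonds build up along the path? How high is the climb?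

Start with the orbitals. The gap from the HOMO of partner B to the LUMO of partner A at B3LYP-D3(BJ)/def2-SVP, 4.1 eV, is smaller than the gap from the HOMO of partner A to the LUMO of partner B at B3LYP-D3(BJ)/def2-SVP, 5.7 eV.

Now the saddle point. Its optimised structure has 2.20 Å for C6-C3 and 2.41 Å for O5-C9 at the transition state. In the finished ring the calculation has a C6-C3 distance of 1.44 Å at the product end of the path and an O5-C9 distance of 1.35 Å. Charges are IAO charges and bond orders are Wiberg bond orders in the IAO basis, at B3LYP-D3(BJ)/def2-SVP. How far have the new bonds come at the saddle point? C6-C3 has covered 22% of the way to its product bond order at the transition state, and O5-C9 has covered 14% of the way to its product bond order. Among the old bonds, the same structure shows N7-O5 with a bond order of 1.44, C6-N7 with a bond order of 2.03 and C3-C9 with a bond order of 2.44. Along the path O5-C9 lags behind C6-C3. Along the path the bonds change in one stage, and this is an early transition state.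

That leaves the energy. The level is ωB97M-V/def2-TZVP//B3LYP-D3(BJ)/def2-SVP in the gas phase, the energies are given in electronic energy and a barrier is counted from the separated molecules, unless something else is named. The calculation arrives at a barrier that comes to 16.8 kcal/mol in electronic energy above the separated molecules at ωB97M-V/def2-TZVP//B3LYP-D3(BJ)/def2-SVP in the gas phase. The step ends at a reaction energy of -82.6 kcal/mol in electronic energy between the separate, relaxed molecules of the two sides at ωB97M-V/def2-TZVP//B3LYP-D3(BJ)/def2-SVP in the gas phase.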